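Which bonds have to be made and broken in `CC(C)(C)[N:1]=[N+:3]=[N-:5].C[C:6]#[C:9]Br>>CC(C)(C)[n:1]1[n:3][n:5][c:9](Br)[c:6]1C`?

The step drawn here, read from left to right, is a 1,3-dipolar cycloaddition of an azide to an alkyne.

Two bonds form, N1-C6 and N5-C9, and each joins an atom of the azide to an atom of the alkyne. No bond breaks outright. N1-N3, N3-N5 and C6-C9 keep their atoms and give up bond order.

What does the azide bring to these changes? In `CC(C)(C)[N:1]=[N+:3]=[N-:5]` three nitrogen atoms stand in a chain, N1, N3 and N5, joined as drawn by two double bonds. N3 carries a formal positive charge and the terminal N5 a formal negative charge. N1 is the one nitrogen with a substituent: a tert-butyl group, attached through its quaternary carbon. N5 bears no substituent.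

What does the alkyne bring? In `C[C:6]#[C:9]Br` a triple bond joins C6 and C9. C6 bears a methyl group and C9 a bromine atom. The two ends of the alkyne differ, and the reaction as drawn joins N1 to the methyl-bearing C6 and N5 to the bromine-bearing C9.

What shape does the transition state take? At the saddle point the reacting atoms form a ring of five atoms.

What is new in the product, `C[c:6]1[c:9](Br)[n:5][n:3][n:1]1C(C)(C)C`? N1-C6 and N5-C9 close a five-membered ring of three nitrogen atoms and two carbon atoms. The tert-butyl group stays on N1, the methyl group on C6 and the bromine atom on C9, and the product carries no formal charges.

Electronic energies in the gas phase, barriers from the separated molecules; both levels on geometries from B3LYP-D3(BJ)/def2-SVP.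

17.6 kcal/mol at B3LYP-D3(BJ)/def2-SVP, 22.8 kcal/mol at ωB97M-V/def2-TZVP: this step's barrier moves by +5.2 kcal/mol between the two. The 125 steps of its class computed alike show +5.8 kcal/mol in the median for that change, eight of ten between +5.1 kcal/mol and +6.7 kcal/mol: this step lies inside that span. What to allow for on a next step of this class computed alike: 0.9 kcal/mol around the barrier at B3LYP-D3(BJ)/def2-SVP with the class's median added, as in eight of ten or more of these steps. This step's own sum, 23.4 kcal/mol, misses its barrier at ωB97M-V/def2-TZVP by 0.6 kcal/mol: within the allowance.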